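Question: following the reaction `COC(=O)[CH:2]=[N+:5]=[N-:6].CC(=O)OCC[C:3]#[CH:7]>>COC(=O)[C@H:2]1[N:5]=[N:6][CH:7]=[C:3]1CCOC(C)=O` from left to right, how high is the barrier and where along the path does the transition state lie?

The answer starts from the drawing. The diazo compound `COC(=O)[CH:2]=[N+:5]=[N-:6]` has C2 as its carbon end: C2 carries one hydrogen and the ester group, whose carbonyl carbon is bonded directly to C2. C2 is doubly bonded to N5, the central nitrogen, which has the formal positive charge, and N5 is doubly bonded to N6, the terminal nitrogen, which has the formal negative charge. In the alkyne `[CH:7]#[C:3]CCOC(C)=O`, C3 and C7 are the two carbons of the triple bond. C7 is the terminal carbon and carries one hydrogen. C3 carries a chain of two methylene groups, and the chain ends in the oxygen of an acetate ester.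

Two bonds must form, C2-C3 and N6-C7. In the product as drawn, `COC(=O)[C@H:2]1[N:5]=[N:6][CH:7]=[C:3]1CCOC(C)=O`, these close a ring of five atoms, made up of C2, N5, N6, C7 and C3. C2-N5 drops to a single bond. C3-C7, a triple bond in the alkyne, is drawn as a double bond in the ring. C2 stays attached to its hydrogen and its ester group, C3 to its chain and C7 to its hydrogen, and all three are ring atoms.

The step drawn here, read from left to right, is a 1,3-dipolar cycloaddition of a diazo compound to an alkyne. Along the path the bonds change in one stage.

What remains open can be asked of the path itself. For all that comes, energies are given in electronic energy at B3LYP-D3(BJ)/def2-SVP in the gas phase and a barrier is counted from the complex of the two partners, unless something else is named. Likewise, bond orders are Wiberg bond orders in the IAO basis.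

The atoms to watch are the pairs C2 with C3 and N6 with C7. In the calculation, 2% of the way along the stretch of the path in which the bonds change, the electronic energy at B3LYP-D3(BJ)/def2-SVP in the gas phase lies 13.5 kcal/mol above the complex of the two partners; C2-C3 measures 2.60 Å (bond order 0.06), N6-C7 measures 2.52 Å (0.06).

Where does the transition state lie? 34% of the stretch of the path in which the bonds change lies before the transition state.

How high is the barrier there? The computed climb comes out as a barrier of 23.6 kcal/mol at B3LYP-D3(BJ)/def2-SVP in the gas phase, in electronic energy, above the complex of the two partners. Beside it stands a barrier of 26.5 kcal/mol at ωB97M-V/def2-TZVP//B3LYP-D3(BJ)/def2-SVP in the gas phase, in electronic energy, above the complex of the two partners.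

How far have the two forming bonds changed at that saddle point? At the transition state the two forming bonds stand, on average, at 30% of their change in bond order; under 40% counts as early and over 60% as late, so it is early; the per cent of the stretch measures something else, the place on the way.

The pairs to read at that place are again C2 with C3 and N6 with C7. On the computed path, 34% of the way along the stretch of the path in which the bonds change, the electronic energy at B3LYP-D3(BJ)/def2-SVP in the gas phase lies 23.6 kcal/mol above the complex of the two partners; C2-C3 measures 2.24 Å (bond order 0.31), N6-C7 measures 2.20 Å (0.32).

By the calculation, at 34% of that stretch the path is not yet at its end: the energy there lies 60.3 kcal/mol above the minimum at the product end of the path. The calculation assigns the step a reaction energy of -36.7 kcal/mol at B3LYP-D3(BJ)/def2-SVP in the gas phase, in electronic energy, between the minima at the two ends of the path.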